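Let us begin with what the drawing itself tells us. The diene, `[CH2:5]=[CH:4][C:1](=[CH2:9])C=O`, carries a formyl group on C1, and C1 is bonded to C9, one of the two diene ends, and to C4. The other end is C5, with only C4 beside it. Across from this diene we set an aldehyde, `CC(=O)OCC=O` in the acetoxymethyl member and `O=CC(F)F` in the difluoromethyl member. The whole change is written as `O=C[C:1]([CH:4]=[CH2:5])=[CH2:9].CC(=O)OC[CH:7]=[O:2]>>CC(=O)OC[C@H:7]1[CH2:5][CH:4]=[C:1](C=O)[CH2:9][O:2]1`. C5-C7 forms and C9-O2 forms, closing a ring of six atoms. In the same step C5-C4 drops to a single bond, C1-C9 drops to a single bond, C7-O2 drops to a single bond, and C4-C1 rises to a double bond.

The varied group stands directly on C7, an atom that gains a bond. In one member C7 carries a carbon bearing two fluorines. In the other it carries a methylene group bearing the ester oxygen.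

The forecaster reasoned that the step should hang on how electrophilic C7 is and how low its empty orbital lies. Two fluorines on the carbon next to C7 should pull electron density away inductively and lower that orbital sharply. The acetoxymethyl group would withdraw much more weakly. The forecaster concluded that the difluoromethyl aldehyde should have the lower barrier, and it guessed a size for the gap.

The setting, unless another is named: electronic energy, ωB97M-V/def2-TZVP//B3LYP-D3(BJ)/def2-SVP, the gas phase, with a barrier measured from the separated molecules. Concerning the direction of the effect, the blind forecast that the difluoromethyl member would have the lower barrier holds: the barrier in electronic energy above the separated molecules at ωB97M-V/def2-TZVP//B3LYP-D3(BJ)/def2-SVP in the gas phase for the acetoxymethyl member, 22.1 kcal/mol, is higher than that for the difluoromethyl member, 17.0 kcal/mol. The blind forecast of 2.5 kcal/mol for the gap by which the difluoromethyl member would lie below the other, both barriers taken in electronic energy above the separated molecules at ωB97M-V/def2-TZVP//B3LYP-D3(BJ)/def2-SVP in the gas phase, came out 2.6 kcal/mol too small. Set side by side on the board, the barrier in electronic energy above the separated molecules at ωB97M-V/def2-TZVP//B3LYP-D3(BJ)/def2-SVP in the gas phase of the acetoxymethyl member lies 5.1 kcal/mol above that of the difluoromethyl member.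

Now we look at the two saddle points, both exo, and we fix our terms: by bond order is meant the Wiberg bond order in the IAO basis, by charge the IAO charge, at B3LYP-D3(BJ)/def2-SVP. The group stands on C7. The next bond to ask about is C5-C7, the new bond at that atom. Here the two members are about the same in the C5-C7 distance, the charge on C5, the charge on C9 and the charge on O2, all at the transition state. The optimised structures have 2.15 Å for C5-C7 and 1.96 Å for C9-O2 at the transition state of the acetoxymethyl member, and 2.13 Å for C5-C7 and 2.01 Å for C9-O2 at the transition state of the difluoromethyl member.

We go on to C9-O2, the new bond at the oxygen end, where C9-O2 at the transition state of the acetoxymethyl member, 1.96 Å, is shorter than that bond at the transition state of the difluoromethyl member, 2.01 Å. Back on C7, the atom that carries the group, the charge on C7 at the transition state of the difluoromethyl member, 0.13 e, is more negative than that at the transition state of the acetoxymethyl member, 0.16 e.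

How evenly do the bonds change? C9-O2 and C5-C7 are about equally far along at the transition state of the acetoxymethyl member. Along the path, the transition state of the acetoxymethyl member is central, and the transition state of the difluoromethyl member is early.

Where does the step end? The reaction energy in electronic energy between the separate, relaxed molecules of the two sides at ωB97M-V/def2-TZVP//B3LYP-D3(BJ)/def2-SVP in the gas phase for the difluoromethyl member, -37.6 kcal/mol, is lower than that for the acetoxymethyl member, -32.3 kcal/mol. One more line for the board: the barrier in electronic energy above the separated molecules at B3LYP-D3(BJ)/def2-SVP in the gas phase for the difluoromethyl member, 10.4 kcal/mol, is lower than that for the acetoxymethyl member, 16.3 kcal/mol.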